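`c1ccc([C:2]2=[C:8](C3CCC3)[C:4](=[O:10])[C:1](=[O:9])[O:6]2)cc1`

Both reactions start from a five-membered ring that holds one oxygen atom, two adjacent carbonyl groups and an alkene carbon bearing a phenyl group, and both end in carbon monoxide and a ketene. In each, O6-C1 and C1-C4 break, so C1 leaves with O9 as carbon monoxide. In the chain that remains, O6-C2 rises to a double bond, C8-C2 drops to a single bond and C4-C8 rises to a double bond; in the carbon monoxide, C1-O9 rises to a triple bond. The one change sits on C8: a cyclobutyl group in `[O:9]=[C:1]1[O:6][C:2](c2ccccc2)=[C:8](C2CCC2)[C:4]1=[O:10]`, a trifluoroacetyl group in `[O:9]=[C:1]1[O:6][C:2](c2ccccc2)=[C:8](C(=O)C(F)(F)F)[C:4]1=[O:10]`. C8 keeps the same neighbours throughout, and the bond from C8 to the varied group is neither made nor broken. Two of the bonds whose order changes end at C8, however, and its neighbour C4 loses C1. What does the exchange of groups do to the barrier? Which breaking bond has come further in each member? What charges sit on the atoms that part? Where does each step end? For the energies, the level is ωB97M-V/def2-TZVP//B3LYP-D3(BJ)/def2-SVP in the gas phase and the energies are given in electronic energy, unless something else is named; a barrier is counted from the reactant at its lowest located minimum. From the cyclobutyl member to the trifluoroacetyl member the barrier in electronic energy above the reactant at its lowest located minimum at ωB97M-V/def2-TZVP//B3LYP-D3(BJ)/def2-SVP in the gas phase goes down by 5.4 kcal/mol, from 32.2 kcal/mol to 26.8 kcal/mol. For the transition states, the bond orders are of Wiberg's kind, in the IAO basis and the charges are IAO charges, at B3LYP-D3(BJ)/def2-SVP. Of the two breaking bonds, C1-C4 is the one that ends at the neighbour of C8, and O6-C1 is the other. At the transition state of the cyclobutyl member, O6-C1 is further along than C1-C4. Turning to the second group, at the transition state of the trifluoroacetyl member, C1-C4 is less advanced than O6-C1. On the position along the path, the transition state is late in both members. Across the pair, the two members are about the same in the mean share of their change in bond order that the two breaking bonds have made, the charge on C4 and the synchronicity, all at the transition state. O6 is the atom that parts from C1 and ends as the oxygen of a new carbonyl group. The charge on O6 at the transition state of the trifluoroacetyl member, -0.38 e, is more positive than that at the transition state of the cyclobutyl member, -0.42 e. C1, the departing carbon, carries a charge of 0.26 e on C1 at the transition state of the cyclobutyl member, and in the other reaction it carries a charge of 0.28 e on C1 at the transition state of the trifluoroacetyl member. Beyond the saddle point the ring is open and carbon monoxide has separated from the ketene. For the two sides of each reaction, the reaction energy in electronic energy between the separate, relaxed molecules of the two sides at ωB97M-V/def2-TZVP//B3LYP-D3(BJ)/def2-SVP in the gas phase for the trifluoroacetyl member, 11.0 kcal/mol, is lower than that for the cyclobutyl member, 15.9 kcal/mol. The method that supplied the geometries has its own pair of barriers, and there the barrier in electronic energy above the reactant at its lowest located minimum at B3LYP-D3(BJ)/def2-SVP in the gas phase for the cyclobutyl member, 34.2 kcal/mol, is higher than that for the trifluoroacetyl member, 30.4 kcal/mol.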